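What exactly changes between the two sides of this step?

Begin with the groups around the reacting atoms, which the drawing gives here: `C[C:6](=[O:5])[N:1](c1cccc(C#N)c1)[SiH3:9]>>C/[C:6]([O:5][SiH3:9])=[N:1]\c1cccc(C#N)c1`. As drawn, from left to right, this step is a 1,3-shift of a silyl group from nitrogen to oxygen.

The left side is an amide. Its nitrogen N1 has three partners: the carbonyl carbon C6, the silicon Si9 of a silyl group with three hydrogens, and a benzene ring that bears a cyano group meta to N1. C6 also carries a methyl group and is doubly bonded to O5, an oxygen with no further partner.

The right side is an isomer of the amide, a silyl imidate. On this side Si9-O5 forms and Si9-N1 breaks. N1-C6 rises to a double bond, and C6-O5 drops to a single bond. The oxygen O5 now links C6 to Si9. C6 has the methyl group, O5 and N1 as its partners, and N1 has just two partners, C6 and the benzene ring.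

A reaction energy is the difference between the reactant and the product, each at its lowest located minimum; one set of geometries, optimised at B3LYP-D3(BJ)/def2-SVP, serves both levels; the comparison is of electronic energies in the gas phase. From B3LYP-D3(BJ)/def2-SVP to B3LYP-D3(BJ)/def2-TZVP this step's reaction energy goes from 1.6 kcal/mol to -0.1 kcal/mol: the reaction energy shifts by -1.7 kcal/mol; the two levels give the reaction energy opposite signs. Within the class, over 198 counted steps, the same change of level shifts the reaction energy by -1.7 kcal/mol in the median, by -2.3 kcal/mol to -1.5 kcal/mol in eight of ten; this step is among those counted and lies inside that span. As to a further step of the class, the reaction energy at B3LYP-D3(BJ)/def2-TZVP is estimated as the one at B3LYP-D3(BJ)/def2-SVP less 1.7 kcal/mol; 0.6 kcal/mol is the margin, as far as that span reaches from the median; the margin is on the shift between the two levels alone, not on how accurate either level is. On this step 1.6 kcal/mol less 1.7 kcal/mol gives -0.1 kcal/mol, which is the value computed at B3LYP-D3(BJ)/def2-TZVP to the tenth.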